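`C[c:1]1nc[cH:8][n:5][n:2]1.Fc1ccccc1C[C:3]#[CH:7]`

A methyl group sits on C1 of the six-membered ring in `C[c:1]1nc[cH:8][n:5][n:2]1`, and C1 stands between N2 and a ring nitrogen that carries no label. Across the ring, C8 bears a hydrogen and is bonded to N5, and N5 and N2 are bonded to each other. The alkyne `Fc1ccccc1C[C:3]#[CH:7]` has two different ends: C7 carries a hydrogen, and C3 carries a methylene group that links it to a benzene ring with a fluorine on the carbon next to the point of attachment.

The step as drawn is `C[c:1]1nc[cH:8][n:5][n:2]1.Fc1ccccc1C[C:3]#[CH:7]>>C[c:1]1nc[cH:8][c:3](Cc2ccccc2F)[cH:7]1.[N:5]#[N:2]`. On the right-hand side C7 is bonded to C1, the carbon with the methyl group, and C3 is bonded to C8, the carbon with the hydrogen. The bonds C1-C7 and C8-C3 form and the bonds C1-N2 and N5-C8 break, so N2 and N5 leave the ring as `N#N`, and the new six-membered ring of `C[c:1]1[cH:7][c:3](Cc2ccccc2F)[cH:8]cn1` holds one nitrogen, with the methyl group on C1 and the fluorinated benzyl group on C3.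

The step drawn here, read from left to right, is a Diels-Alder reaction of a triazine or pyridazine with an alkyne in which dinitrogen leaves in the same kinetic step. From the saddle point the path followed at this level leads down to the aromatic ring and dinitrogen; at the bicyclic adduct's geometry, far below the saddle point, it crosses a nearly flat shelf, falling only a little, without stopping at a minimum: on this path cycloaddition and loss of dinitrogen are one step.

Two conventions apply to what comes next. Energies are given in electronic energy at B3LYP-D3(BJ)/def2-SVP in the gas phase and a barrier is counted from the complex of the two partners, unless something else is named. Charges are IAO charges and bond orders are Wiberg bond orders in the IAO basis.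

The distances to watch are C1-C7 and C8-C3, with the ring bonds C1-N2 and N5-C8 beside them, and in the calculation at 1% of the stretch of the path in which the bonds change, the electronic energy at B3LYP-D3(BJ)/def2-SVP in the gas phase is 18.7 kcal/mol above the complex of the two partners, with C1-C7 at 2.45 Å (bond order 0.09), C8-C3 at 2.54 Å (0.08), C1-N2 at 1.35 Å (1.36), N5-C8 at 1.34 Å (1.43).

Where does the transition state lie? 14% of the stretch of the path in which the bonds change lies before the transition state. Early or late is judged here by the bond orders: on average the four forming and breaking bonds have come 21% of their way at the transition state (early under 40%, late over 60%), which makes it early; the place on the way, in per cent of the stretch, is a second measure.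

How high is it? The climb comes to a barrier of 28.4 kcal/mol at B3LYP-D3(BJ)/def2-SVP in the gas phase, in electronic energy, above the complex of the two partners. Beside it stands a barrier of 29.8 kcal/mol at ωB97M-V/def2-TZVP//B3LYP-D3(BJ)/def2-SVP in the gas phase, in electronic energy, above the complex of the two partners.

Do C1-C7 and C8-C3 change together or one after the other? Along the path C1-C7 and C8-C3 change together. C1-C7 and C8-C3 are about equally far along at the transition state.

And C1-N2 and N5-C8: do they change with the new bonds or one after them? Along the path C1-C7 changes before C1-N2, and along the path C8-C3 changes before N5-C8. For the new bonds, C1-C7 is half changed at 24% of the stretch of the path in which the bonds change, and C8-C3 is half changed at 26% of that stretch. For the ring bonds, C1-N2 is half changed at 71% of that stretch, and N5-C8 is half changed at 71% of that stretch. The path runs in two stages through a single transition state, with no minimum between them.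

The bonds C1-C7, C8-C3, C1-N2 and N5-C8 are the ones to read at the next point: at 26% of the stretch of the path in which the bonds change, the electronic energy at B3LYP-D3(BJ)/def2-SVP in the gas phase is 13.7 kcal/mol above the complex of the two partners, with C1-C7 at 1.85 Å (bond order 0.73), C8-C3 at 1.90 Å (0.70), C1-N2 at 1.45 Å (1.02), N5-C8 at 1.43 Å (1.07).

The path goes on beyond the point at 26% of that stretch: the energy there is still 104.9 kcal/mol above the minimum at the product end of the path. The calculation gives a reaction energy of -91.2 kcal/mol at B3LYP-D3(BJ)/def2-SVP in the gas phase, in electronic energy, between the minima at the two ends of the path.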